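`COc1ccc([C:6]2=[C:1](C(F)(F)F)[CH2:8][O:3][C:9](=O)[CH2:2]2)cc1`

Two bonds have to be broken, C2-C9 and C8-O3, in this reaction: `COc1ccc([C:6]2=[C:1](C(F)(F)F)[CH2:8][O:3][C:9](=O)[CH2:2]2)cc1>>COc1ccc([C:6]([C:1](C(F)(F)F)=[CH2:8])=[CH2:2])cc1.O=[C:9]=[O:3]`.

As drawn, from left to right, this step is a retro-hetero-Diels-Alder loss of carbon dioxide from a 3,6-dihydro-2-pyranone to a diene.

What stands on the left? One neutral molecule, built on a ring of six atoms, five of them carbon and one oxygen. One ring carbon carries a carbonyl oxygen outside the ring, and the ring holds one carbon-carbon double bond.

Which atoms of that ring take part? C9 is the carbonyl carbon, bonded to the ring oxygen O3 and to the methylene carbon C2. O3 also joins the second methylene carbon, C8. The ring double bond lies between C6 and C1. C6 carries a phenyl ring with a methoxy group in the para position, and C1 carries a trifluoromethyl group.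

What stands on the right? Two molecules. One is carbon dioxide, with C9 at its centre between O3 and the former carbonyl oxygen. The other is an open-chain diene, with C2 and C8 as its two methylene ends.

Which bonds are new? No bond on the right joins two atoms that stood apart on the left. O3-C9 rises to a double bond. C2-C6 rises to a double bond, and so does C1-C8. C6-C1 drops to a single bond, and it is now the link between the two double bonds of the diene.

A reaction energy here is the product side's energy less the reactant side's, taken between the separate, relaxed molecules of the two sides; the level is B3LYP-D3(BJ)/def2-SVP in the gas phase, for geometries and harmonic frequencies too; the class is one in which one molecule becomes two.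

The electronic reaction energy of this step, 3.9 kcal/mol, becomes 0.4 kcal/mol with zero-point energy: the correction amounts to -3.5 kcal/mol.

Zero-point energy is what vibrations hold even at absolute zero; one molecule ends as two, so some vibrations have turned into free motion, and the product side holds less zero-point energy.

Over 8,144 computed steps of every class in which one molecule becomes two (up to 24 non-hydrogen atoms), -3.8 kcal/mol is the median correction, and from -5.0 kcal/mol to -2.4 kcal/mol lie four in five; without a class to go by, the estimate is the electronic reaction energy less 3.8 kcal/mol, give or take 1.4 kcal/mol.

-3.6 kcal/mol is the median correction of 492 counted steps of this one class; four in five of them lie from -3.9 kcal/mol to -3.3 kcal/mol; this step lies inside that range.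

With the class known, take 3.6 kcal/mol off a further step's electronic reaction energy to get the one with zero-point energy, with a margin of 0.3 kcal/mol, that range's farthest reach from its median; such a margin covers the correction alone and says nothing of how accurate either reaction energy is.

On this step the coarser rule gives 0.1 kcal/mol against 0.4 kcal/mol computed: 0.3 kcal/mol apart, inside the coarser rule's margin of 1.4 kcal/mol.

The class's rule on this step: 3.9 kcal/mol less 3.6 kcal/mol gives 0.3 kcal/mol, 0.1 kcal/mol from the computed 0.4 kcal/mol, inside the class's margin of 0.3 kcal/mol; on this step the class's rule is the closer of the two.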